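The question is how high the barrier of the step drawn below lies, and what the word barrier means for it.

The step as drawn is `C/[C:5]([N:2]=[N+:3]=[N-:1])=[N:6]\c1cccc(F)c1>>C[c:5]1[n:2][n:3][n:1][n:6]1-c1cccc(F)c1`. In the reactant, C5 carries a methyl group, the azide chain through N2 and a double bond to N6. N6 in turn carries the aryl ring with its meta fluorine. N1 is the terminal nitrogen of the azide, and N3 is the central one. As drawn, from left to right, this step is an azide-tetrazole ring closure. The new bond is N6-N1, which joins the end of the azide to the imine nitrogen. No bond breaks in the drawn change. The product holds a five-membered ring of one carbon and four nitrogens, with the methyl group still on C5 and the aryl ring still on N6.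

The forecaster reasoned that the cost would lie mainly in bending the nearly linear azide toward N6 and in losing some conjugation in the imine. The meta fluorine should make N6 slightly less nucleophilic and raise the barrier marginally, and the methyl group on C5 should ease closure by pushing electron density toward the azide. The forecaster reasoned that the step should release energy because a high-energy open azide would give way to a closed ring with a new sigma bond.

Any number for this step needs a convention: unless something else is named, an energy here is an electronic energy at ωB97M-V/def2-TZVP on geometries from B3LYP-D3(BJ)/def2-SVP in the gas phase, and a barrier is counted from the reactant at its lowest located minimum. For this closure the calculation gives a 15.2 kcal/mol barrier in electronic energy above the reactant at its lowest located minimum at ωB97M-V/def2-TZVP//B3LYP-D3(BJ)/def2-SVP in the gas phase. The blind forecast of 20.0 kcal/mol for the barrier in electronic energy above the reactant at its lowest located minimum at ωB97M-V/def2-TZVP//B3LYP-D3(BJ)/def2-SVP in the gas phase came out 4.8 kcal/mol too high.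

A second starting point is the minimum that the path itself reaches at its reactant end. The same saddle point then has a 15.3 kcal/mol barrier in electronic energy above the minimum at the reactant end of the path at ωB97M-V/def2-TZVP//B3LYP-D3(BJ)/def2-SVP in the gas phase.

Next comes the level of theory. On the geometries optimised at B3LYP-D3(BJ)/def2-SVP, the saddle point's and those of the minima on both sides, the barrier in electronic energy above the reactant at its lowest located minimum in the gas phase comes to 14.4 kcal/mol at B3LYP-D3(BJ)/def2-SVP, 13.1 kcal/mol at B3LYP/6-31G(d), 15.8 kcal/mol at M06-2X/6-31G(d) and 15.2 kcal/mol at ωB97M-V/def2-TZVP. Two of these levels can be set against the level that supplied the geometries. In electronic energy in the gas phase, the change from B3LYP-D3(BJ)/def2-SVP to B3LYP/6-31G(d)//B3LYP-D3(BJ)/def2-SVP lowers the barrier, counted from the reactant at its lowest located minimum, by 1.3 kcal/mol. In the same comparison, in electronic energy in the gas phase, the change from B3LYP-D3(BJ)/def2-SVP to M06-2X/6-31G(d)//B3LYP-D3(BJ)/def2-SVP raises the barrier, counted from the reactant at its lowest located minimum, by 1.3 kcal/mol.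

The last question is where the step leads. The path ends with a reaction energy in electronic energy between the minima at the two ends of the path at ωB97M-V/def2-TZVP//B3LYP-D3(BJ)/def2-SVP in the gas phase that comes to -17.0 kcal/mol. The calculation also holds a reaction energy in electronic energy between the minima at the two ends of the path at B3LYP-D3(BJ)/def2-SVP in the gas phase that comes to -11.1 kcal/mol. The ring closure has a reaction energy in electronic energy between the separate, relaxed molecules of the two sides at ωB97M-V/def2-TZVP//B3LYP-D3(BJ)/def2-SVP in the gas phase that comes to -17.1 kcal/mol. The blind forecast of -17.0 kcal/mol for the reaction energy in electronic energy between the separate, relaxed molecules of the two sides at ωB97M-V/def2-TZVP//B3LYP-D3(BJ)/def2-SVP in the gas phase came out 0.1 kcal/mol too high, which counts as a hit.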